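`O=[C:6]1[CH2:8][CH2:1][N:3]1c1ccc(F)cc1`

A carbonyl oxygen sits on C6 and a para-fluorophenyl group sits on N3 in `O=[C:6]1[CH2:8][CH2:1][N:3]1c1ccc(F)cc1>>O=[C:6]=[N:3]c1ccc(F)cc1.[CH2:8]=[CH2:1]`, while C8 and C1 each carry two hydrogens.

The step drawn here, read from left to right, is a [2+2] cycloreversion of a beta-lactam to an alkene and an isocyanate.

How are these atoms linked on the left? One molecule stands there. Its ring runs from C6 to C8, from C8 to C1, from C1 to N3 and from N3 back to C6, four atoms in all. C6 and N3 form the amide unit of the ring, with the carbonyl carbon bonded directly to the nitrogen. N3 bears no hydrogen: its three bonds go to C6, to C1 and to the aryl ring. The fluorine stands para to N3 on that aryl ring. No atom carries a formal charge on either side of the arrow.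

Which bonds break? Two of them: C8-C6 and C1-N3. These two ring bonds share no atom, so each of the four ring atoms has exactly one of its ring bonds broken.

What becomes of the other two ring bonds? C8-C1 rises to a double bond. N3-C6 rises to a double bond as well.

What stands on the right? Two molecules, and the ring is gone. One is ethene, made of C8 and C1, each now bearing a double bond and its two hydrogens. The other is the isocyanate: C6 now bears two double bonds, one to its oxygen and one to N3, and N3 bears that double bond and the para-fluorophenyl group.

What stays untouched? The aryl ring with its fluorine and all four carbon-hydrogen bonds stand on the right as they stand on the left.

Both barriers count from the reactant at its lowest located minimum, at B3LYP-D3(BJ)/def2-SVP, with geometries and harmonic frequencies of that level, as an ideal gas at 298.15 K and 1 atm; in this class one molecule passes through the saddle point.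

The Gibbs free energy of activation is the electronic barrier plus the changes in zero-point energy and thermal enthalpy, plus the entropy term, which is minus the temperature times the change in entropy.

In electronic energy 58.4 kcal/mol, in free energy 53.4 kcal/mol: this reaction's correction comes to -5.0 kcal/mol.

The entropy term alone comes to -2.1 kcal/mol: a single molecule keeps its translation and nearly all its rotation on the way to the saddle point.

43 reactions counted for the class: a median correction of -3.8 kcal/mol, four in five between -4.8 kcal/mol and -2.3 kcal/mol; here it lies under that range.

Taking 3.8 kcal/mol off the electronic barrier of each of these reactions gave the one in free energy to within 1.5 kcal/mol in at least four cases in five: the margin to keep.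

Here: 58.4 kcal/mol less 3.8 kcal/mol leaves 54.6 kcal/mol, against 53.4 kcal/mol computed: 1.2 kcal/mol apart, inside the margin; the margin is the longer of that range's two sides from the median, so a reaction beyond the end nearer the median can still lie inside it.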